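Student: How high is the barrier when the carbamoyl group of `CC#CN(C)C(N)=O` moves from nitrogen to carbon, and what does the saddle point look like?

Let us begin with what a forecaster could see and what it could not. It had the two drawn structures, `C[C:1]#[C:5][N:8](C)[C:3](N)=O` and `C[C:1](=[C:5]=[N:8]C)[C:3](N)=O`, the list of bonds that change, and the method and medium to be used. It had no energy, no length and no bond order from the calculation. From the drawings anyone can read the event itself. C3 is the carbonyl carbon, and it carries an amino group and the oxygen. In the reactant it is bonded to N8, which also bears a methyl group and is joined to C5. C5 is triply bonded to C1, and C1 carries a methyl group. In the product C3 sits on C1. So C3-C1 forms and N8-C3 breaks, and the four reacting atoms C1, C5, N8 and C3 form a ring of four at the transition state.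

Now the reasoning toward the guesses. The forecaster reasoned that nothing from outside would help the shift, neither a base nor a surrounding medium. It thought that the lone pair on N8 would make C1 the donor partner and C3 the acceptor partner, so that the new bond should have a natural sense. The forecaster argued that the amino group and the oxygen would steady the partly detached carbamoyl fragment. Against this, it reasoned that a shift of this kind across a bridge of two atoms should suffer from poor overlap, so it expected a costly climb. The forecaster judged that the product would be the more stable side but not overwhelmingly so, so it expected a transition state in the middle of the path. Both changing bonds should then be partial, with N8-C3 expected to be stretched from its amide value and C3-C1 expected to be still long.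

Turn to the optimised geometries, and take the breaking bond as the starting point. The reactant minimum has N8-C3 measuring 1.41 Å at the reactant end of the path. The saddle point shows N8-C3 measuring 2.07 Å at the transition state. The forecast of 1.80 Å for N8-C3 is 0.27 Å shorter than the calculated value. For the forming bond, the same structure has C3-C1 measuring 2.28 Å. On this distance, the forecast of 2.05 Å for C3-C1 is 0.23 Å shorter than the calculated value. For reference, the path closes with C3-C1 measuring 1.50 Å at the product end of the path.

How far has each bond come in electronic terms? A word on definitions is needed here: the charges are IAO charges and the bond orders are of Wiberg's kind, in the IAO basis, at B3LYP-D3(BJ)/def2-SVP. By that count, N8-C3 has covered 79% of the way to its product bond order at the transition state, while C3-C1 has covered 14% of the way to its product bond order. In the calculation, N8-C3 is further along than C3-C1 at the transition state. Averaged over the pair, the two forming and breaking bonds have made 47% of their change in bond order on average at the transition state. As to where the saddle point lies on the path, the blind forecast that the transition state would be central holds: the transition state is central.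

The energies remain, and they need a convention: unless something else is named, an energy here is an electronic energy at ωB97M-V/def2-TZVP on geometries from B3LYP-D3(BJ)/def2-SVP in the gas phase, and a barrier is counted from the minimum at the reactant end of the path. The two ends of the path are separated by a reaction energy in electronic energy between the minima at the two ends of the path at ωB97M-V/def2-TZVP//B3LYP-D3(BJ)/def2-SVP in the gas phase that comes to -8.5 kcal/mol. Two other functionals can be heard before the reference one. One of them yields a 72.2 kcal/mol barrier in electronic energy above the minimum at the reactant end of the path at B3LYP-D3(BJ)/def2-SVP in the gas phase. Another yields a 75.9 kcal/mol barrier in electronic energy above the minimum at the reactant end of the path at M06-2X/def2-TZVP//B3LYP-D3(BJ)/def2-SVP in the gas phase. The reference calculation finds a 75.3 kcal/mol barrier in electronic energy above the minimum at the reactant end of the path at ωB97M-V/def2-TZVP//B3LYP-D3(BJ)/def2-SVP in the gas phase. The blind forecast of 38.0 kcal/mol for the barrier in electronic energy above the minimum at the reactant end of the path at ωB97M-V/def2-TZVP//B3LYP-D3(BJ)/def2-SVP in the gas phase lies 37.3 kcal/mol under the calculated value.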